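How high is the barrier for this silyl group to pass from one oxygen to the other, and how much does that barrier depend on the calculation used?

Begin with the drawing, `C[SiH:4](C)[O:2]/[CH:9]=[CH:8]\[C:7](c1ccncc1)=[O:5]>>C[SiH:4](C)[O:5]/[C:7](c1ccncc1)=[CH:8]\[CH:9]=[O:2]`, and with what stands at the reacting atoms. As drawn, from left to right, this step is a 1,5-shift of a silyl group between the two oxygens of a silyl enol ether of a 1,3-dicarbonyl compound. In the reactant, `C[SiH:4](C)[O:2]/[CH:9]=[CH:8]\[C:7](c1ccncc1)=[O:5]`, Si4 carries two methyl groups and one hydrogen, and its fourth bond goes to O2. O2 is bonded to C9, which carries one hydrogen and a double bond to C8. C8 also carries one hydrogen, and its other neighbour is C7. C7 is the carbonyl carbon of a ketone: it holds O5 by a double bond and carries a six-membered pyridine ring, joined through the ring carbon opposite the nitrogen. As drawn, O2 and C7 stand on the same side of the C8-C9 double bond. The chain O2, C9, C8, C7, O5 thus has an oxygen at each end, with Si4 bonded at one end alone.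

One bond breaks and one forms: O2-Si4 breaks, and O5-Si4 forms. In the same step the double and single bonds of the chain exchange places: C8-C9 drops to a single bond, C7-C8 rises to a double bond, O5-C7 drops to a single bond, and C9-O2 rises to a double bond. The product, `C[SiH:4](C)[O:5]/[C:7](c1ccncc1)=[CH:8]\[CH:9]=[O:2]`, is new at both ends: C9 now bears a hydrogen and the aldehyde oxygen O2, and C7 bears O5, which carries the dimethylsilyl group, beside the pyridine ring. O5 and C9 stand on the same side of the new C7-C8 double bond.

Counted from the reactant at its lowest located minimum: electronic energies, gas phase, geometries from B3LYP-D3(BJ)/def2-SVP throughout. From M06-2X/def2-TZVP to ωB97M-V/def2-TZVP this step's barrier goes from 9.3 kcal/mol to 7.9 kcal/mol: by -1.4 kcal/mol. Among the 96 steps of its class computed alike the median move is -1.3 kcal/mol; between -1.8 kcal/mol and -0.6 kcal/mol lie eight of ten: this step lies inside that span. What to allow for on a next step of this class computed alike: 0.7 kcal/mol around the barrier at M06-2X/def2-TZVP with the class's median added, as in eight of ten or more of these steps. This step's own sum, 8.0 kcal/mol, misses its barrier at ωB97M-V/def2-TZVP by 0.1 kcal/mol: within the allowance; with nothing added the two barriers lie 1.4 kcal/mol apart; this step is one of the 96 steps counted.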